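`COC(=O)[C@@:5]12[C@H](C(=O)C(F)(F)F)C[C@@H:7]([CH:9]=[CH:6]1)[O:1][C:2]2=O`

A: C5-C2 and C7-O1 are the two bonds that have to break in `COC(=O)[C@@:5]12[C@H](C(=O)C(F)(F)F)C[C@@H:7]([CH:9]=[CH:6]1)[O:1][C:2]2=O>>COC(=O)[C:5]1=[CH:6][CH:9]=[CH:7]C[C@H]1C(=O)C(F)(F)F.O=[C:2]=[O:1]`, and no new bond joins two atoms that were apart.

B: What does that take apart?

A: Read the left side. C2 carries a carbonyl oxygen and is joined to O1, and O1 is joined to C7, so C2 and O1 bridge a six-membered ring of carbon atoms. With both bonds cut, the bridge leaves as `O=C=O`, and the ring stays behind as `COC(=O)C1=CC=CC[C@H]1C(=O)C(F)(F)F`.

B: What happens to the bonds that stay?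

A: O1-C2 rises to a double bond. C5-C6 rises to a double bond, C9-C7 rises to a double bond, and C6-C9 drops to a single bond. The ring keeps its ester group on C5 and, on the next carbon, the ketone with its trifluoromethyl group.

A: The step drawn here, read from left to right, is a retro-Diels-Alder loss of carbon dioxide from the bicyclic adduct of a 2-pyrone and an alkene.

B: Then what is open? How high is the saddle point, from which zero is it counted, what does another level do to the figure, and does a solvent move it?

A: Start with the shape. The saddle point in the calculation is s-trans: the non-reacting carbonyl group on C5 has its oxygen on the side of its bond to C5 away from the forming double bond C5-C6. Now the energy. Barriers are counted from the reactant at its lowest located minimum; unless something else is named they are given in electronic energy, in the gas phase, at ωB97M-V/def2-TZVP//B3LYP-D3(BJ)/def2-SVP. The calculation gives the step a barrier of 35.8 kcal/mol in electronic energy above the reactant at its lowest located minimum at ωB97M-V/def2-TZVP//B3LYP-D3(BJ)/def2-SVP in the gas phase.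

B: There is one molecule on the left, so separated partners do not come into it. Is there another place to start the count?

A: The minimum at the reactant end of the path is a starting point of its own. From it the computed step has a barrier of 35.8 kcal/mol in electronic energy above the minimum at the reactant end of the path at ωB97M-V/def2-TZVP//B3LYP-D3(BJ)/def2-SVP in the gas phase.

B: Now the level. Same structures, other functionals: what comes out?

A: Keeping the structures of the saddle point and of the minima on both sides as B3LYP-D3(BJ)/def2-SVP gave them, the barrier in electronic energy above the reactant at its lowest located minimum in the gas phase is 28.8 kcal/mol at B3LYP-D3(BJ)/def2-SVP, 35.4 kcal/mol at M06-2X/6-311+G(d,p), 33.8 kcal/mol at ωB97X-D/6-311+G(d,p) and 35.8 kcal/mol at ωB97M-V/def2-TZVP.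

B: And measured against the level that supplied the geometries?

A: Set against B3LYP-D3(BJ)/def2-SVP, M06-2X/6-311+G(d,p)//B3LYP-D3(BJ)/def2-SVP raises the barrier, counted from the reactant at its lowest located minimum, by 6.6 kcal/mol, both in electronic energy in the gas phase.

B: The next one?

A: Set against B3LYP-D3(BJ)/def2-SVP, ωB97X-D/6-311+G(d,p)//B3LYP-D3(BJ)/def2-SVP raises the barrier, counted from the reactant at its lowest located minimum, by 5.0 kcal/mol, both in electronic energy in the gas phase.

B: Now the medium. What does a solvent do to the figure?

A: Going from the gas phase to a conductor-like polarizable continuum model of toluene at B3LYP-D3(BJ)/def2-SVP, in electronic energy, moves the barrier, counted from the reactant at its lowest located minimum, by 0.4 kcal/mol, which counts as about the same.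

B: And a second model of that solvent?

A: Going from the gas phase to the SMD (solvation model based on density) continuum model of toluene at B3LYP-D3(BJ)/def2-SVP, in electronic energy, moves the barrier, counted from the reactant at its lowest located minimum, by 0.3 kcal/mol, which counts as about the same.

B: A different solvent?

A: Going from the gas phase to the SMD (solvation model based on density) continuum model of acetonitrile at B3LYP-D3(BJ)/def2-SVP, in electronic energy, moves the barrier, counted from the reactant at its lowest located minimum, by 0.8 kcal/mol, which counts as about the same.

B: Where does the step lead?

A: The step has a reaction energy in electronic energy between the minima at the two ends of the path at ωB97M-V/def2-TZVP//B3LYP-D3(BJ)/def2-SVP in the gas phase that comes to -13.3 kcal/mol. The path has a reaction energy in electronic energy between the minima at the two ends of the path at B3LYP-D3(BJ)/def2-SVP in the gas phase that comes to -17.7 kcal/mol.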